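`CN(C)c1ccc([C:3]#[C:8][CH2:4][O:7][S:2]C)cc1`

Two bonds have to be dealt with here, C3-S2 to be made and C4-O7 to be broken, in this reaction: `CN(C)c1ccc([C:3]#[C:8][CH2:4][O:7][S:2]C)cc1>>CN(C)c1ccc([C:3]([S@:2](C)=[O:7])=[C:8]=[CH2:4])cc1`. The step drawn here, read from left to right, is a [2,3]-sigmatropic rearrangement of a propargylic sulfenate to an allenyl sulfoxide.

The reactant is built around a chain of five atoms, and each end of that chain carries a group that plays no part in the bond changes. C3 bears a benzene ring, and that ring carries a dimethylamino group at the position para to C3. C3 is triply bonded to C8. C8 is singly bonded to C4, a methylene carbon with two hydrogens. C4 carries O7, and O7 is singly bonded to S2, which bears a methyl group. Neither the reactant nor the product carries a formal charge as drawn.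

At the saddle point the reacting atoms form a ring of five atoms: C3, C8, C4, O7 and S2. C3-S2 is the new bond, and it joins the two ends of the chain. C4-O7 breaks, which parts the methylene carbon from O7. The other three bonds of the chain stay in place and change their order: C3-C8 goes from a triple to a double bond, C8-C4 rises to a double bond, and O7-S2 rises to a double bond. The product is an allene with a methylene end at C4. C3 now bears the aryl ring and the sulfoxide sulfur S2, and S2 is drawn with one defined configuration.

Counted from the reactant at its lowest located minimum: electronic energies, gas phase, geometries from B3LYP-D3(BJ)/def2-SVP throughout. 22.4 kcal/mol at B3LYP-D3(BJ)/def2-SVP, 16.7 kcal/mol at B3LYP-D3(BJ)/def2-TZVP: this step's barrier moves by -5.7 kcal/mol between the two. That move has a median of -5.2 kcal/mol in its class (65 steps computed alike) and runs from -6.0 kcal/mol to -4.3 kcal/mol in eight of ten: this step lies inside that span. In eight of ten or more of these steps the class's median, added to the barrier at B3LYP-D3(BJ)/def2-SVP, gave the barrier at B3LYP-D3(BJ)/def2-TZVP to within 0.9 kcal/mol: on a next step of the class computed alike allow for that much. For this step the sum is 17.2 kcal/mol and the barrier at B3LYP-D3(BJ)/def2-TZVP 16.7 kcal/mol: 0.5 kcal/mol apart, within the allowance; with nothing added the two barriers lie 5.7 kcal/mol apart; this step is one of the 65 steps counted.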